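A: We start from one structure, `C[C:5](=[CH2:7])[O:2][CH2:4]/[CH:6]=[CH:9]/c1cccnc1`, and two paths lead away from it. Both reach the same drawn product, `C[C:5]([CH2:7][C@@H:9](c1cccnc1)[CH:6]=[CH2:4])=[O:2]`, with the same configuration at C9. The whole change is `C[C:5](=[CH2:7])[O:2][CH2:4]/[CH:6]=[CH:9]/c1cccnc1>>C[C:5]([CH2:7][C@@H:9](c1cccnc1)[CH:6]=[CH2:4])=[O:2]`.

B: If the start and the end are shared, what differs between the paths?

A: The bonds do not differ, only the name of the shape. The reacting atoms form a ring of six atoms at the transition state: C7, C5, O2, C4, C6, C9, and back to C7 through the new bond. One path passes through a chair, the other through a boat.

B: Walk me through the drawing. What is joined to what?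

A: O2 links C5 to C4. C5 also carries a methyl group and has a double bond to the methylene end, C7. C4 is a methylene group joined to C6, and C6 has a double bond to C9. C9 bears a pyridine ring.

B: And the changes?

A: C7-C9 forms and O2-C4 breaks. C5-O2 rises to a double bond, and so does C4-C6. C7-C5 drops to a single bond, and so does C6-C9. C5 ends as a ketone carbon. C9 ends with four different groups: a hydrogen, the pyridine ring, the C6-C4 vinyl group and the methylene C7.

B: That gives me three questions. How far has each changing bond come at each transition state? How high is each barrier? In what do the two transition states differ?

A: Take the chair path. Its saddle point has C7-C9 at 2.37 Å and O2-C4 at 1.96 Å at the chair transition state.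

B: And the other path?

A: The optimised boat structure has C7-C9 at 2.44 Å and O2-C4 at 2.01 Å at the boat transition state.

B: Lengths alone leave one thing open. Which of the two bonds has come further on each path?

A: For that we turn to bond orders: the bond orders are of Wiberg's kind, in the IAO basis, at B3LYP-D3(BJ)/def2-SVP. Measured that way, O2-C4 is further along than C7-C9 at the chair transition state, and at the boat transition state, O2-C4 is further along than C7-C9.

B: Do the two paths differ in those shares?

A: In the calculation, the two paths are about the same in the share of its change in bond order that C7-C9 has made and the share of its change in bond order that O2-C4 has made, all at the transition state.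

B: Where along each path does the saddle point stand?

A: The transition state is central in both paths.

B: Now the energies.

A: What follows is electronic energy at ωB97M-V/def2-TZVP on geometries from B3LYP-D3(BJ)/def2-SVP in the gas phase wherever nothing else is named, with each barrier counted from the reactant at its lowest located minimum. Comparing the two saddle points, from the chair path to the boat path the barrier in electronic energy above the reactant at its lowest located minimum at ωB97M-V/def2-TZVP//B3LYP-D3(BJ)/def2-SVP in the gas phase goes up by 3.4 kcal/mol, from 32.7 kcal/mol to 36.1 kcal/mol.

B: Which path does the calculation favour?

A: The chair path is favoured over the boat path, of the paths computed.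

B: What happens to the gap with energies from the method used for the geometries?

A: With those energies, the barrier in electronic energy above the reactant at its lowest located minimum at B3LYP-D3(BJ)/def2-SVP in the gas phase on the boat path, 30.0 kcal/mol, is higher than that on the chair path, 27.6 kcal/mol.

B: Both paths end at one product. What does the calculation give for the reaction energies?

A: The reaction energy in electronic energy between the separate, relaxed molecules of the two sides at ωB97M-V/def2-TZVP//B3LYP-D3(BJ)/def2-SVP in the gas phase on the chair path, -16.5 kcal/mol, and that on the boat path, -16.5 kcal/mol, are about the same.

B: Back to the two saddle points, then. How does the new bond compare between them?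

A: For the new bond, C7-C9 at the chair transition state, 2.37 Å, is shorter than that bond at the boat transition state, 2.44 Å.

B: And the bond that breaks?

A: On the breaking side, O2-C4 at the boat transition state, 2.01 Å, is longer than that bond at the chair transition state, 1.96 Å.

B: Does the barrier go along with the C7-C9 distance at the transition state?

A: In this pair the lower barrier in electronic energy above the reactant at its lowest located minimum at ωB97M-V/def2-TZVP//B3LYP-D3(BJ)/def2-SVP in the gas phase goes with the shorter C7-C9 distance at the transition state.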